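Which bonds have to be made and broken in `C/[N:8]=[C:3](\C)[O:7][c:2]1ccccc1Br>>C[N:8]([C:3](C)=[O:7])[c:2]1ccccc1Br`, and how high is the barrier?

The step drawn here, read from left to right, is a Chapman rearrangement.

Begin with the two bonds that carry the change: C2-N8 forms and C2-O7 breaks. Both belong to the ring carbon C2, which is bonded to O7 on the left of the arrow and to N8 on the right. Two further bonds change their order. O7-C3 rises to a double bond, and C3-N8 drops to a single bond. Both of these stay in place as bonds, so the chain O7, C3, N8 remains joined from one side of the arrow to the other.

Now look at the reactant as a molecule. It is an imidate: C3 carries a methyl group, a single bond to O7 and a double bond to N8. N8 bears a methyl group of its own, and O7 links C3 to the aryl group through C2. That aryl group is a six-membered benzene ring. The ring carbon next to C2 bears a bromine atom, and the remaining four ring carbons bear hydrogen. The bromine atom and both methyl groups keep their bonds in this step. One molecule enters the step and one leaves it, and the two are isomers.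

The product is a tertiary amide. What is new in it is the aryl group on N8, which now bears three carbons: C2, C3 and its methyl carbon. C3 is now a carbonyl carbon, and O7 is bonded to C3 alone.

Electronic energies in the gas phase, barriers from the reactant at its lowest located minimum; both levels on geometries from B3LYP-D3(BJ)/def2-SVP.

This step's barrier is 38.6 kcal/mol at B3LYP-D3(BJ)/def2-SVP and 39.2 kcal/mol at ωB97M-V/def2-TZVP: it moves by +0.6 kcal/mol.

The class's own record, 117 steps computed alike: a median move of +0.3 kcal/mol, eight of ten from -0.8 kcal/mol to +1.3 kcal/mol: this step lies inside that span.

Between B3LYP-D3(BJ)/def2-SVP and ωB97M-V/def2-TZVP the class's median move is small, +0.3 kcal/mol: on a next step of this class computed alike it is the allowance that counts: 1.1 kcal/mol around the barrier at B3LYP-D3(BJ)/def2-SVP with the median added, as in eight of ten or more of these steps.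

This step's own sum, 38.9 kcal/mol, misses its barrier at ωB97M-V/def2-TZVP by 0.3 kcal/mol: within the allowance; with nothing added the two barriers lie 0.6 kcal/mol apart; this step is one of the 117 steps counted.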